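I start with what is drawn. The first molecule is `C[CH:7]=O`. C7 is a carbonyl carbon. It carries a methyl group, a doubly bonded oxygen and the hydrogen H7. The second molecule is `[NH2+]=[C-:2][CH:6]=[C:4]=[NH:9]`. C2 is drawn with a negative formal charge and sits next to a positively charged nitrogen that bears two hydrogens. C2 is bonded to C6, C6 carries one hydrogen, and C6 is doubly bonded to C4. C4 is also doubly bonded to N9, which bears one hydrogen. The chain therefore runs C2, C6, C4, with a nitrogen at each end.

Now the product, `[H]/[N:9]=[C:4]([C:7](C)=O)\[CH:6]=[CH:2]\N`. The former H7 is on C2. C7 is on C4 and keeps its methyl group and its oxygen. I commit to the list of changes. C7-H7 breaks. C2-H7 forms. C7-C4 forms. In the drawing C6-C2 rises to a double bond, and C4-C6 and the bond from C2 to its nitrogen each drop to a single bond.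

I count the atoms that take part: C7, H7, C2, C6, C4. That closes a ring of five atoms at the transition state. The acetyl carbon gives its hydrogen to one end of the chain and attaches itself to the other end.

My questions are these. Where on the path does the transition state lie? Which of the two new bonds has come further there? Do the bonds change in one stage or in several? How high is the climb?

I need conventions. For the bonds, charges are IAO charges and bond orders are Wiberg bond orders in the IAO basis. For the energies, what follows is electronic energy at B3LYP-D3(BJ)/def2-SVP in the gas phase wherever nothing else is named, with each barrier counted from the complex of the two partners.

I walk the path from the reactant end. I stop at a point in the middle of the stretch and look at H7 between its two carbons, and at the gap between C7 and C4. The calculation gives the following state of the molecule: at 49% of the stretch of the path in which the bonds change the electronic energy at B3LYP-D3(BJ)/def2-SVP in the gas phase is 31.6 kcal/mol above the complex of the two partners, with C2-H7 at 1.62 Å (bond order 0.20), C7-C4 at 2.37 Å (0.13), C7-H7 at 1.16 Å (0.69).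

Next I locate the top. In the calculation, the transition state lies at 54% of the stretch of the path in which the bonds change. As for its character, judged by how far the bond changes have come, the transition state is early.

Now the two new bonds at that top. The calculation finds that at the transition state, C2-H7 is further along than C7-C4.

I want a marker for each of the three bonds. For the transfer of the hydrogen, C7-H7 is half changed at 56% of the stretch of the path in which the bonds change, and C2-H7 is half changed at 56% of that stretch. For the carbon-carbon bond, C7-C4 is half changed at 65% of that stretch.

That leaves the question of stages. According to the calculation, along the path the bonds change in one stage.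

Now the height. The calculation gives a 33.0 kcal/mol barrier in electronic energy above the complex of the two partners at B3LYP-D3(BJ)/def2-SVP in the gas phase. On the same geometries the calculation gives a 39.1 kcal/mol barrier in electronic energy above the complex of the two partners at ωB97M-V/def2-TZVP//B3LYP-D3(BJ)/def2-SVP in the gas phase.

I finish at the product end. What I look at there is the place of the former H7 on C2 and the remaining distance between C7 and C4. The calculation finds that at 98% of the stretch of the path in which the bonds change the electronic energy at B3LYP-D3(BJ)/def2-SVP in the gas phase is -34.0 kcal/mol above the complex of the two partners, with C2-H7 at 1.09 Å (bond order 0.92), C7-C4 at 1.78 Å (0.80), C7-H7 at 2.18 Å (0.01).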